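`CC(C)[C:9]([O:6][CH2:5][CH:8]=[CH2:7])=[CH2:1]`

Bonds to make and break: C1-C7 forms and O6-C5 breaks. In the same step C9-O6 rises to a double bond, C5-C8 rises to a double bond, C1-C9 drops to a single bond and C8-C7 drops to a single bond. The whole change, labels included: `CC(C)[C:9]([O:6][CH2:5][CH:8]=[CH2:7])=[CH2:1]>>CC(C)[C:9](=[O:6])[CH2:1][CH2:7][CH:8]=[CH2:5]`.

Reactant: `C=CCOC(=C)C(C)C`, labelled `CC(C)[C:9]([O:6][CH2:5][CH:8]=[CH2:7])=[CH2:1]`. It is an open-chain ether, and O6 is the oxygen, with C9 on one side and C5 on the other. Take the C9 side. C9 is an alkene carbon, double-bonded to C1, and C1 is a methylene end with two hydrogens. C9 also carries the isopropyl group, the one branch on any of the reacting atoms. Now the C5 side. C5 is a methylene bonded to C8, C8 has one hydrogen and is double-bonded to C7, and C7 is another methylene end. Reading along the chain gives C1, C9, O6, C5, C8, C7. At the transition state these reacting atoms form a ring of six atoms, a chair.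

Product: `C=CCCC(=O)C(C)C`, labelled `CC(C)[C:9](=[O:6])[CH2:1][CH2:7][CH:8]=[CH2:5]`. It is an open-chain ketone, an isomer of the reactant, with O6 as the carbonyl oxygen, bonded to C9 alone. The isopropyl group stays on C9, so it sits directly on the carbonyl carbon. On the other side of C9 comes C1, then C7, both methylenes in the chain. Then comes C8, still with its one hydrogen, double-bonded to C5. The roles of the two ends have swapped: C5, the methylene on oxygen in the reactant, is the methylene end of the alkene in the product, and C7, an alkene end in the reactant, is a chain methylene. Every labelled carbon keeps its hydrogens, and the isopropyl group is the same as drawn on both sides.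

43 reactions that we have computed ourselves make up a card of this reaction's class: each, as drawn, a Claisen-type [3,3]-sigmatropic rearrangement of an allyl vinyl or allyl aryl ether, sulfide or amine, each with a path that joins its two ends; all of them are computed here along the path that passes through a chair-shaped saddle point, and start from an allyl vinyl ether with at most one group, at position 2. The level is ωB97M-V/def2-TZVP//B3LYP-D3(BJ)/def2-SVP in the gas phase, the energies are electronic, and a barrier counts from the minimum at the reactant end of the path. Eight of ten barriers of the card lie between 22.2 kcal/mol and 31.2 kcal/mol; the median is 26.8 kcal/mol. How far such an estimate carries, the members show: left out in turn and given the median of the others, they are missed by 2.3 kcal/mol on the mean; for 60% of them the estimate lies within two kcal/mol. Made without this reaction, the estimate is 26.8 kcal/mol. Computed for this reaction itself, the barrier is 32.4 kcal/mol. Against the card's middle eight tenths this barrier lies over the span's upper end. The estimate is 5.6 kcal/mol too low; this miss is larger than the card's mean error, 2.3 kcal/mol. At the saddle point, C1-C7: between 2.31 Å and 2.45 Å in eight of ten of the card's reactions, 2.34 Å by the card's estimate, 2.35 Å in the calculation; O6-C5: between 1.86 Å and 1.91 Å in eight of ten of the card's reactions, 1.88 Å by the card's estimate, 1.89 Å in the calculation. The saddle point is central, judged by how far the bond changes have come.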